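`C1C[N+:4]([O-:9])=[CH:6]C1.FC(F)(F)[C:5]#[N:8]>>FC(F)(F)[C:5]1=[N:8][C@@H:6]2CCC[N:4]2[O:9]1`

`C1C[N+:4]([O-:9])=[CH:6]C1.COC[C:5]#[N:8]>>COC[C:5]1=[N:8][C@H:6]2CCC[N:4]2[O:9]1`

Taken from left to right as drawn, each of the two reactions is a 1,3-dipolar cycloaddition of a nitrone to a cyano group.

The single change between the two structures is the group on C5: a trifluoromethyl group in the trifluoromethyl member, a methoxymethyl group in the methoxymethyl member. The left-hand side of each reaction holds two separate molecules. One is the cyclic nitrone, a five-membered ring of N4, C6 and three methylene carbons, with O9 on N4 and formal charges on N4 and O9. The other bears the changed group and the cyano group, in which C5 is triple-bonded to N8. The right-hand side holds one molecule with two fused five-membered rings that share N4 and C6. The new ring runs through O9, C5, N8, C6 and N4. Two bonds form in each reaction, C6-N8 and O9-C5. No pair of bonded atoms comes apart, yet C6-N4 drops to a single bond, N8-C5 is a triple bond on the left-hand side and a double bond on the right-hand side, and the formal charges are gone. The changed group sits directly on C5 on both sides: on the left-hand side on the cyano carbon, on the right-hand side on the ring carbon that carries the new O9-C5 bond and the N8-C5 double bond.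

At neither level is a structure relaxed again: reactants and products stand as optimised at B3LYP-D3(BJ)/def2-SVP; the reaction energies compared are electronic ones, for the gas phase; either member's reaction energy is a difference between the separate, relaxed molecules of the two sides: right-hand side less left-hand side; lower means more negative or less positive, and a lower member is named only where the two differ by more than 1.0 kcal/mol.

The trifluoromethyl member's reaction energy at B3LYP-D3(BJ)/def2-SVP amounts to -33.5 kcal/mol, the methoxymethyl member's to -28.1 kcal/mol: a difference of 5.4 kcal/mol, and the trifluoromethyl member lies lower.

At ωB97M-V/def2-TZVP, -35.3 kcal/mol is computed as the reaction energy of the trifluoromethyl member, -29.1 kcal/mol as that of the methoxymethyl member; the two differ by 6.2 kcal/mol, with the trifluoromethyl member the lower.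

Run the methoxymethyl member's reaction forwards and the trifluoromethyl member's backwards, on paper: the energy of that exchange is the methoxymethyl member's reaction energy less the trifluoromethyl member's.

The step from B3LYP-D3(BJ)/def2-SVP to ωB97M-V/def2-TZVP changes the reaction energy of the trifluoromethyl member by -1.8 kcal/mol and that of the methoxymethyl member by -1.0 kcal/mol; the difference reads +5.4 kcal/mol at B3LYP-D3(BJ)/def2-SVP and +6.2 kcal/mol at ωB97M-V/def2-TZVP and so changes by 0.8 kcal/mol.

The count for this class covers 48 pairs built from 43 reactions: the median sizes are 1.4 kcal/mol for the shift of a reaction energy and 1.0 kcal/mol for the change of a difference; in eight pairs out of ten the change stays at 1.6 kcal/mol or less; ranking is possible at B3LYP-D3(BJ)/def2-SVP for 27 pairs: at ωB97M-V/def2-TZVP the ranking comes out the same in 25, opposite in none, too close to call in 2; this pair was itself counted for the class.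

On a further pair from this class, the difference at B3LYP-D3(BJ)/def2-SVP is kept as the estimate at ωB97M-V/def2-TZVP, with 1.6 kcal/mol either way covering eight cases out of ten; the ranking is kept in 25 of 27 ranked pairs; one reaction energy alone shifts by 1.4 kcal/mol in the median, more than the 1.0 kcal/mol of a difference but short of double; agreement between the two settings is counted; the accuracy of either level is a separate matter.

In this pair the difference changes by 0.8 kcal/mol, within the rule's 1.6 kcal/mol; and the trifluoromethyl member keeps the lower reaction energy from B3LYP-D3(BJ)/def2-SVP to ωB97M-V/def2-TZVP.

How often such an estimate holds was counted on some computed cases of the class; for further cases it may hold less often.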